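The question is which bonds change in the step `C/[N+:5]([CH2-:8])=[CH:6]/C#N.N#C[C:3]#[CH:4]>>C[N:5]1[CH2:8][CH:4]=[C:3](C#N)[C@H:6]1C#N`, and how far its barrier depends on the kind of calculation behind it. As drawn, from left to right, this step is a 1,3-dipolar cycloaddition of an azomethine ylide to an alkyne.

The bonds to be made are C6-C3 and C8-C4, two new bonds between the partners, and no bond is drawn as breaking outright. C3-C4 drops to a double bond. The two molecules join into one, and no atom is lost. The ylide `C/[N+:5]([CH2-:8])=[CH:6]/C#N` is neutral overall and has its two reacting carbons on either side of N5. N5 bears a methyl group and a positive formal charge, and it is drawn with a double bond to C6 and a single bond to C8. C6 bears one hydrogen and a cyano group. C8 is a methylene end with a negative formal charge. The alkyne `N#C[C:3]#[CH:4]` is terminal: C4 bears one hydrogen, and C3 bears a cyano group. As drawn, the pairing joins the cyano-bearing carbon of the ylide to the cyano-bearing carbon of the alkyne, and the methylene end to the alkyne carbon that bears hydrogen. New in the product is a ring of five atoms, in the order N5, C8, C4, C3, C6, with its one carbon-carbon double bond in the alkyne's former position. N5 is now a neutral amine nitrogen with three single bonds, and the formal charges are gone. C6 is a stereocentre, drawn with one configuration, and the two cyano groups stand on neighbouring ring atoms.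

Geometries from B3LYP-D3(BJ)/def2-SVP; on them electronic energies in the gas phase, barriers from the complex of the two partners. The barriers here count from the complex to which the two molecules first bind: at B3LYP-D3(BJ)/def2-SVP it lies 5.9 kcal/mol below them, and from them the barrier would read -3.2 kcal/mol, a negative number. The depth of the complex is no sharp number here: in a double-zeta basis close partners borrow each other's basis functions, and that lowers both the complex and the transition state by a few kcal/mol against the separated molecules. Between B3LYP-D3(BJ)/def2-SVP and ωB97M-V/def2-TZVP this step's barrier moves by +1.9 kcal/mol: from 2.7 kcal/mol to 4.6 kcal/mol. That move has a median of +1.1 kcal/mol in its class (137 steps computed alike) and runs from 0.0 kcal/mol to +1.7 kcal/mol in eight of ten: this step lies over the upper end of that span. A next step of this class computed alike: its barrier at B3LYP-D3(BJ)/def2-SVP plus the class's median, give or take 1.1 kcal/mol, is what to expect at ωB97M-V/def2-TZVP: it held in eight of ten or more of these steps. On this step itself 2.7 kcal/mol with the median added gives 3.8 kcal/mol, 0.8 kcal/mol from the 4.6 kcal/mol at ωB97M-V/def2-TZVP: within that allowance; the allowance is the longer of the span's two sides, so a step beyond the span's nearer end can still lie within the allowance; with nothing added the two barriers lie 1.9 kcal/mol apart; this step is one of the 137 steps counted.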